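`FC(F)(F)[C:3]([O:4][C@H:2](C1CCC1)[CH:5]=[CH2:7])=[NH:9]`

Start with the ring of six atoms in which the bonds change: N9, C3, O4, C2, C5 and C7, taken in that order around the ring, with C7 joining back to N9. Here is the reaction as drawn: `FC(F)(F)[C:3]([O:4][C@H:2](C1CCC1)[CH:5]=[CH2:7])=[NH:9]>>FC(F)(F)[C:3](=[O:4])[NH:9][CH2:7]/[CH:5]=[CH:2]/C1CCC1`. Take the left-hand side first, and read it with me. C3 carries the trifluoromethyl group, and you can see it double-bonded to N9 and single-bonded to O4. O4 is joined to C2, which carries the cyclobutyl group. C2 is joined to C5, and C5 is double-bonded to the terminal carbon C7.

Now turn to the right-hand side and compare. N9 and C7 are bonded there, so N9-C7 forms. O4 and C2 have parted, so O4-C2 breaks. That makes one bond formed and one broken. Around C3, the drawing tells you that C3-O4 rises to a double bond and N9-C3 drops to a single bond. At the other end of the ring, C2-C5 rises to a double bond and C5-C7 drops to a single bond. Notice what stays put: C3 keeps its trifluoromethyl group, C2 keeps its cyclobutyl group and N9 keeps its hydrogen. Both sides hold the same atoms, so you are watching one molecule rearrange.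

The step drawn here, read from left to right, is a [3,3]-sigmatropic rearrangement of an allylic imidate to an amide (the Overman type). Along the path the bonds change in one stage.

For the whole walk along the path, unless something else is named, an energy here is an electronic energy at B3LYP-D3(BJ)/def2-SVP in the gas phase and a barrier is counted from the minimum at the reactant end of the path. Likewise, the bond orders are of Wiberg's kind, in the IAO basis and the charges are IAO charges.

Walk from the reactant end now, and keep your eye on N9-C7 and O4-C2. 3% into the stretch of the path in which the bonds change, the electronic energy at B3LYP-D3(BJ)/def2-SVP in the gas phase stands at 16.6 kcal/mol above the minimum at the reactant end of the path; N9-C7 is 2.60 Å long (bond order 0.03), O4-C2 is 1.54 Å long (0.79).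

Where does the transition state lie in the stretch that makes N9-C7 and breaks O4-C2? 44% of the stretch of the path in which the bonds change lies before the transition state. And how far have the changes around N9, C3, O4, C2, C5 and C7 come there? Judged by how far the bond changes have come at the transition state, 44% on average (under 40% early, over 60% late), the transition state is central; the per cent of the stretch says where it lies on the way, which is another measure. How high is the transition state that joins N9 to C7? The calculation gives a 28.5 kcal/mol barrier in electronic energy above the minimum at the reactant end of the path at B3LYP-D3(BJ)/def2-SVP in the gas phase, and beside it a 34.1 kcal/mol barrier in electronic energy above the minimum at the reactant end of the path at ωB97M-V/def2-TZVP//B3LYP-D3(BJ)/def2-SVP in the gas phase.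

Now cross the top and look again at N9-C7 and O4-C2. 76% into the stretch of the path in which the bonds change, the electronic energy at B3LYP-D3(BJ)/def2-SVP in the gas phase stands at 17.6 kcal/mol above the minimum at the reactant end of the path; N9-C7 is 1.82 Å long (bond order 0.71), O4-C2 is 2.24 Å long (0.10).

From the point at 76% of that stretch the energy has 34.6 kcal/mol yet to fall to the minimum at the product end of the path. The calculation gives a reaction energy that comes to -17.0 kcal/mol in electronic energy between the minima at the two ends of the path at B3LYP-D3(BJ)/def2-SVP in the gas phase.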